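`CCC[C:3](=[C:5]=[O:7])[C:9](C)=[O:10].[CH:2]#[CH:8]`

What does swapping the propyl group on C3 for a difluoromethyl group do to this ring closure with acetylene?

Let us begin with the drawing, taking the propyl member: `CCC[C:3](=[C:5]=[O:7])[C:9](C)=[O:10].[CH:2]#[CH:8]>>CCC[c:3]1[c:5](=[O:7])[cH:8][cH:2][o:10][c:9]1C`. C3 carries the propyl group. On one side C3 is bonded to C5, which has O7 as its double-bonded oxygen; on the other side it is bonded to C9, which has a methyl group and O10. The other member is `C[C:9](=[O:10])[C:3](=[C:5]=[O:7])C(F)F`, with a difluoromethyl group on C3 and everything else unchanged, and its partner is acetylene again, `[CH:2]#[CH:8]`. Two bonds form in either member: O10-C2 and C5-C8. These join the two ends of acetylene, C2 and C8, to O10 and C5, so a ring closes. No new bond is drawn at C3. The changed group sits on C3, next to C5, an atom that receives a new bond, and C9 stands between C3 and O10, the other atom that receives one.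

Now, what might one foresee from these structures alone? The forecaster reasoned that the difluoromethyl group would pull electron density out of the diene and make C5 more electrophilic. It expected the propyl group to donate a little density and leave the diene less reactive toward acetylene. The forecaster thought that the group would act by induction alone from one atom away from the reacting centres. The forecaster concluded that the difluoromethyl member would have the lower barrier, and it guessed a figure for the gap.

The level is ωB97M-V/def2-TZVP//B3LYP-D3(BJ)/def2-SVP in the gas phase and the energies are given in electronic energy, unless something else is named; a barrier is counted from the separated molecules. The blind forecast that the difluoromethyl member would have the lower barrier holds: the barrier in electronic energy above the separated molecules at ωB97M-V/def2-TZVP//B3LYP-D3(BJ)/def2-SVP in the gas phase for the propyl member, 25.0 kcal/mol, is higher than that for the difluoromethyl member, 21.8 kcal/mol. On the size of the gap, the blind forecast of 3.0 kcal/mol for the gap by which the difluoromethyl member would lie below the other, both barriers taken in electronic energy above the separated molecules at ωB97M-V/def2-TZVP//B3LYP-D3(BJ)/def2-SVP in the gas phase, came out 0.2 kcal/mol too small, which counts as a hit. Going from the propyl member to the difluoromethyl member, the barrier in electronic energy above the separated molecules at ωB97M-V/def2-TZVP//B3LYP-D3(BJ)/def2-SVP in the gas phase of the difluoromethyl member lies 3.2 kcal/mol below that of the propyl member.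

Next, look at the transition state of each member. The charges are IAO charges and the bond orders are of Wiberg's kind, in the IAO basis, at B3LYP-D3(BJ)/def2-SVP. The change was made on C3, the neighbour of C5. The bond to ask about next is C5-C8, and beside it O10-C2, at the other end of acetylene. C5-C8 is further along than O10-C2 at the transition state of the difluoromethyl member. For the position of the transition state on the path, the transition state is early in both members. Putting the two members side by side, the two members are about the same in the mean share of their change in bond order that the two forming bonds have made, the charge on O10, the charge on C5, the charge on C2, the charge on C8 and the synchronicity, all at the transition state.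

Now look at the far end of the path, the finished rings such as `CCCc1c(C)occc1=O`. The reaction energy in electronic energy between the separate, relaxed molecules of the two sides at ωB97M-V/def2-TZVP//B3LYP-D3(BJ)/def2-SVP in the gas phase for the propyl member, -59.0 kcal/mol, is higher than that for the difluoromethyl member, -60.2 kcal/mol.

One more pair of barriers is worth setting beside the first pair, and you can judge for yourself what it adds. The barrier in electronic energy above the separated molecules at B3LYP-D3(BJ)/def2-SVP in the gas phase for the propyl member, 18.2 kcal/mol, is higher than that for the difluoromethyl member, 14.7 kcal/mol.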